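`[O:5]1[NH:6][O:7][CH2:8][NH:3]1`

Look at the ring of atoms in which the bonds change: at the saddle point the reacting atoms O5, N6, O7, C8 and N3 form a ring of five. Now read the starting molecule, `[O:5]1[NH:6][O:7][CH2:8][NH:3]1`. What is joined to what? O5 is bonded to N6, N6 to O7, O7 to the methylene carbon C8, C8 to N3, and N3 closes back onto O5. On the product side you find two molecules, `[NH:3]=[CH2:8]` and `[O-:5][NH+:6]=[O:7]`.

Which bonds have to go for that? C8-O7 breaks, and N3-O5 breaks. That cuts the molecule into a piece with two heavy atoms and a piece with three. In the small piece, C8-N3 rises to a double bond. In the other piece, N6 keeps both of its oxygen neighbours, and N6-O7 rises to a double bond; as drawn, N6 then carries a positive formal charge and O5 a negative one.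

So you have the step itself. What you still need is its height, and here comes the point of today's case: a barrier is always a barrier at some named level. The saddle point and the minima on both sides of it were optimised at B3LYP-D3(BJ)/def2-SVP, and each further level is a single point on those same geometries. One convention for what comes next: energies are given in electronic energy at B3LYP-D3(BJ)/def2-SVP in the gas phase, unless something else is named, and a barrier is counted from the minimum at the reactant end of the path.

How high is the climb at the geometry's own level? The calculation finds a 12.9 kcal/mol barrier in electronic energy above the minimum at the reactant end of the path at B3LYP-D3(BJ)/def2-SVP in the gas phase. And where does the path end? It ends with a reaction energy in electronic energy between the minima at the two ends of the path at B3LYP-D3(BJ)/def2-SVP in the gas phase that comes to -36.3 kcal/mol.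

What does the second level say of the same saddle point? You get a 22.7 kcal/mol barrier in electronic energy above the minimum at the reactant end of the path at M06-2X/def2-TZVP//B3LYP-D3(BJ)/def2-SVP in the gas phase. For the shift, in electronic energy in the gas phase, the change from B3LYP-D3(BJ)/def2-SVP to M06-2X/def2-TZVP//B3LYP-D3(BJ)/def2-SVP raises the barrier, counted from the minimum at the reactant end of the path, by 9.8 kcal/mol. Between the two ends of the path this level has a reaction energy in electronic energy between the minima at the two ends of the path at M06-2X/def2-TZVP//B3LYP-D3(BJ)/def2-SVP in the gas phase that comes to -26.9 kcal/mol.

And the third level? Here the step has a 20.8 kcal/mol barrier in electronic energy above the minimum at the reactant end of the path at ωB97M-V/def2-TZVP//B3LYP-D3(BJ)/def2-SVP in the gas phase, and it closes with a reaction energy in electronic energy between the minima at the two ends of the path at ωB97M-V/def2-TZVP//B3LYP-D3(BJ)/def2-SVP in the gas phase that comes to -29.2 kcal/mol. Against the geometry's own level, in electronic energy in the gas phase, the change from B3LYP-D3(BJ)/def2-SVP to ωB97M-V/def2-TZVP//B3LYP-D3(BJ)/def2-SVP raises the barrier, counted from the minimum at the reactant end of the path, by 7.9 kcal/mol.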